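Before any number, what has to be known? How much the opening of this ring costs, how far each breaking bond stretches, and what the transition state looks like. All the forecaster could see was the drawing of the step, with the bonds that change. What it could not see was any number of the calculation: no energy, no length, no bond order. The step is drawn as `C[n:3]1[n:6][n:9][c:8](-c2ccccc2-c2ccc(Cl)cc2)[n:1]1>>C[N-:3][N+:1]#[C:8]c1ccccc1-c1ccc(Cl)cc1.[N:6]#[N:9]`. The step drawn here, read from left to right, is a loss of dinitrogen from a 2,5-disubstituted tetrazole to a nitrile imine.

What can anyone read from that drawing? The five-membered ring of the reactant holds four nitrogen atoms and one carbon atom. C8 carries the biaryl group, N3 carries the methyl group, and N1 lies between them. C8-N9 and N3-N6 break, so N6 and N9 leave as dinitrogen, while C8, N1 and N3 stay behind in the nitrile imine.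

What might someone reason from this alone? The forecaster reasoned that the ring would have to give up its stabilisation before the fragments took shape. It argued that this loss should weigh on the barrier. It expected limited help from the methyl group and the biaryl group. The biaryl group should ease the positive character developing at C8 and N1, though a twisted biaryl would conjugate only partly. For the geometry, the forecaster reasoned that C8 would gain stabilisation from the aryl ring, so C8-N9 should stretch further than N3-N6. The methylated N3 should hold onto N6 somewhat longer. The forecaster pictured both bonds as stretched but unbroken, and it expected the dinitrogen fragment to be short of its final triple bond. It concluded that the saddle point should lie in the middle of the path.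

Where does the stretching start? The optimised reactant has C8-N9 at 1.36 Å at the reactant end of the path and N3-N6 at 1.33 Å. And where has the carbon-nitrogen bond arrived at the transition state? The computed structure places C8-N9 at 1.81 Å at the transition state. The forecast of 2.05 Å for C8-N9 is 0.24 Å longer than the calculated value. The nitrogen-nitrogen bond comes next, with N3-N6 at 2.14 Å. The forecast of 1.90 Å for N3-N6 is 0.24 Å shorter than the calculated value.

A length by itself leaves open how much bonding remains, so a second measure is needed. By bond order is meant the Wiberg bond order in the IAO basis, by charge the IAO charge, at B3LYP-D3(BJ)/def2-SVP. In the calculation the two breaking bonds stand at C8-N9 with a bond order of 0.52 at the transition state and N3-N6 with a bond order of 0.34. What of the two bonds that become triple? Here the same structure has C8-N1 with a bond order of 1.84 and N6-N9 with a bond order of 2.50.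

Has electron density moved between the atoms that part? For the methylated nitrogen the comparison runs from 0.15 e on N3 at the reactant end of the path to -0.16 e on N3 at the transition state. Its former neighbour in the ring goes from -0.10 e on N6 at the reactant end of the path to -0.05 e on N6 at the transition state.

How far along the way to the products do the breaking bonds stand? C8-N9 has covered 61% of the way to its product bond order, and N3-N6 has covered 74% of the way to its product bond order. On average the two breaking bonds stand at 68% of their change in bond order. The blind forecast that the transition state would be central does not hold: the saddle point is late.

Does anything sit between the two ends of the path? The path runs in one stage.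

That leaves the question of cost, and energies need a stated footing. Energies are given in free energy (harmonic, 1 atm) at ωB97M-V/def2-TZVP//B3LYP-D3(BJ)/def2-SVP in the gas phase, unless something else is named, and a barrier is counted from the minimum at the reactant end of the path. The balance of the whole step comes to a reaction energy of 14.3 kcal/mol in free energy (harmonic, 1 atm) between the minima at the two ends of the path at ωB97M-V/def2-TZVP//B3LYP-D3(BJ)/def2-SVP in the gas phase. How high is the climb itself? The calculation arrives at a barrier of 45.7 kcal/mol in free energy (harmonic, 1 atm) above the minimum at the reactant end of the path at ωB97M-V/def2-TZVP//B3LYP-D3(BJ)/def2-SVP in the gas phase. The blind forecast of 38.0 kcal/mol for the barrier in free energy (harmonic, 1 atm) above the minimum at the reactant end of the path at ωB97M-V/def2-TZVP//B3LYP-D3(BJ)/def2-SVP in the gas phase lies 7.7 kcal/mol under the calculated value.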